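Which bonds have to be made and broken in `C[B:3](C)[C@H:4]1[CH:7]=[CH:2][CH:9]=[C:5]1C1CC1>>C[B:3](C)[C@@:5]1(C2CC2)[CH:4]=[CH:7][CH:2]=[CH:9]1`, and how high is its barrier?

The step drawn here, read from left to right, is a [1,5]-sigmatropic shift of a boryl group around a cyclopentadiene ring.

B3-C5 has to form and B3-C4 has to break. Four other bonds of the ring change their order: C4-C7 rises to a double bond, C9-C2 rises to a double bond, C5-C9 drops to a single bond and C2-C7 drops to a single bond.

The reactant is a neutral cyclopentadiene, its ring made of the five carbon atoms C4, C7, C2, C9 and C5 in that sequence. C4 is the saturated ring carbon: it bears one hydrogen and the dimethylboryl group. B3 has three carbon neighbours, namely C4 and the two methyl carbons, and is drawn with no charge and no fourth bond. C5 stands next to C4 in the ring, bears the cyclopropyl group and no hydrogen, and shares its double bond with C9. The second double bond of the ring joins C7 and C2, with C7 next to C4. C2 and C9 each bear one hydrogen and are joined by a single bond. C7 too bears one hydrogen. The three-membered ring of the cyclopropyl group and the two methyl groups on boron are the same on both sides of the arrow, and the hydrogen on C4 stays on C4. The step links two isomers, one molecule in and one molecule out.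

The product is a cyclopentadiene whose saturated ring carbon is C5, which now bears the dimethylboryl group and the cyclopropyl group, while C4 now bears its hydrogen and a double bond to C7.

In this class one molecule passes through the saddle point; level, geometries and harmonic frequencies: B3LYP-D3(BJ)/def2-SVP; an ideal gas, 298.15 K, 1 atm; barriers count from the reactant at its lowest located minimum. The Gibbs free energy of activation is the electronic barrier plus the changes in zero-point energy and thermal enthalpy, plus the entropy term, which is minus the temperature times the change in entropy. A correction of +0.7 kcal/mol leads from 9.7 kcal/mol in electronic energy to 10.4 kcal/mol in free energy. By itself the entropy term is +1.3 kcal/mol: on one molecule's way to the saddle point, translation and nearly all rotation stay as they were. In the 46 reactions counted for this class the median correction is +0.8 kcal/mol, four in five from +0.3 kcal/mol to +1.2 kcal/mol; here it lies inside that range. Adding 0.8 kcal/mol to the electronic barrier of each of these reactions gave the one in free energy to within 0.5 kcal/mol in at least four cases in five: the margin to keep. This reaction's own sum, 10.5 kcal/mol, misses the computed 10.4 kcal/mol by 0.1 kcal/mol: inside the margin.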